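Begin with the drawing, and ask what it can settle alone: `c1(-c2cc3c(cc2)OC(=C(C(OCC#C)=O)[C@@H]3CC(OC[C:1]#[CH:8])=O)N)cc(N)cnc1.[N-:9]=[N+:5]=[N:2]Cc1ccc(cc1)F>>c1c(cc(-c2cc3c(OC(N)=C([C@@H]3CC(OC[c:1]3[n:2](Cc4ccc(F)cc4)[n:5][n:9][cH:8]3)=O)C(OCC#C)=O)cc2)cn1)N`. In the substrate, C1 and C8 are the two carbons of a triple bond. C8 carries one hydrogen, and C1 carries a methylene group whose oxygen belongs to an ester. The second triple bond of the substrate bears no label. In the fluorobenzyl azide, N2 carries the methylene group of the fluorobenzyl unit, N5 is the middle nitrogen, and N9 is the terminal nitrogen. Two bonds form: C8-N9 and C1-N2. The product carries a new five-membered ring. In kind, the step is a cycloaddition of an azide to a terminal alkyne that gives the 1,5-triazole.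

What could be foreseen from this much? The forecaster saw the drawings, the bonds that change, the method and what was asked, but no number. The forecaster expected the acyloxymethyl group to lower the barrier only slightly. It reasoned that the fluorobenzyl group would have little electronic effect. The forecaster argued that the main cost would be bending both the azide and the alkyne. It also expected a small penalty from the adjacent substituents of the product. It reasoned that the azide would gain contact with the substrate in the bound reactants and that part of this contact would be lost at the saddle point. The forecaster concluded that this would raise the barrier. It expected both forming bonds to be long at the transition state. It reasoned that C1-N2 would be the longer one because it joins two substituted centres; C8-N9 should be somewhat shorter at the terminal carbon. The structures and energies come from OrbMol v2, which is a neural network potential. The potential stands in for ωB97M-V with def2-TZVPD. A small network taught on like steps at the potential's target DFT level corrected geometries and energies alike.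

So what has to be known first is the geometry of the saddle point. C8-N9 at the transition state, 2.14 Å, and C1-N2, 2.12 Å, are about the same. The blind guess of 2.11 Å for C8-N9 at the saddle ended up 0.03 Å too short. The forecast of 2.21 Å for C1-N2 was 0.09 Å too long. Do the bond orders describe the same picture? Bond orders (Wiberg) and charges were computed with GFN2-xTB. The saddle point has a bond order of 0.28 for C8-N9 at the transition state and a bond order of 0.26 for C1-N2. For the triple bond and the azide chain, the transition state shows a bond order of 2.58 for C8-C1, a bond order of 1.48 for N2-N5 and a bond order of 2.08 for N5-N9. And in the product? There the computation gives C8-N9 of length 1.35 Å at the path's product end and a C1-N2 distance of 1.36 Å in the path's last minimum.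

How high is the saddle point? Gas-phase electronic energy is meant, measured from the complex of both partners. For this step the calculation gives a barrier of 21.0 kcal/mol. The blind forecast of 24.5 kcal/mol for the barrier came out 3.5 kcal/mol too high. And the product side? The step as drawn has a reaction energy that comes to -72.9 kcal/mol, from the first minimum to the last. The start is one located arrangement of the partners, in one conformer, which need not be the lowest.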